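How high is the barrier when this chain of three nitrogens meets the triple bond, and how far does it differ from one surrounding to another?

Begin with the ring of atoms in which the bonds change, and read it off the reaction as drawn: `CC(=O)[N-:1]/[N+:8](C)=[N:3]/C(F)F.FC(F)(F)[C:7]#[CH:4]>>CC(=O)[N:1]1[N:8](C)[N:3](C(F)F)[C:7](C(F)(F)F)=[CH:4]1`. At the transition state the reacting atoms form a ring of five atoms: N1, N8, N3, C7 and C4. Three of them come from the first molecule, `CC(=O)[N-:1]/[N+:8](C)=[N:3]/C(F)F`, a chain of three nitrogens. Take that chain atom by atom. N1 carries the acetyl group and the formal negative charge. N8, in the middle, carries a methyl group and the formal positive charge. N3, at the other end, carries the difluoromethyl group and is joined to N8 by a double bond.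

The second molecule, `[CH:4]#[C:7]C(F)(F)F`, brings the other two atoms of the ring, joined by a triple bond. C7 carries the trifluoromethyl group and C4 carries the hydrogen.

Now read the product, `CC(=O)[N:1]1[CH:4]=[C:7](C(F)(F)F)[N:3](C(F)F)[N:8]1C`, and match the ends. N3 is bonded to C7, and N1 is bonded to C4. Two bonds form, N3-C7 and N1-C4, and the chain and the triple bond become one ring of five atoms. N3-N8 drops to a single bond. C7-C4 drops to a double bond, the one double bond in the drawn ring. The drawn product has no formal charges on N1 and N8. Each group stays on its atom, and nothing leaves: every atom of the two molecules ends up in the product. All of this is one step, with one saddle point between the two molecules and the ring.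

What does this step cost?

Each number in a solvent rests on single points at the gas-phase geometries, in electronic energy at B3LYP-D3(BJ)/def2-SVP, and is set against the gas phase; the barrier is counted from the complex of the two partners; up to 0.5 kcal/mol counts as about the same. For this ring closure, the calculation gives a barrier of 10.9 kcal/mol in the gas phase. For acetonitrile, the conductor-like model lowers the barrier by 0.8 kcal/mol; SMD lowers it by 1.4 kcal/mol. For toluene, the conductor-like model lowers the barrier by 0.4 kcal/mol; SMD lowers it by 0.5 kcal/mol: both count as about the same as in the gas phase. Acetonitrile and toluene leave the barrier about where the other does, 0.4 kcal/mol apart, both in the conductor-like model. By charge is meant the IAO charge. The labelled atoms are N1, N8 and N3 of the nitrogen chain and C7 and C4 of the triple bond; at them N3-C7 and N1-C4 form, N3-N8 drops to a single bond and C7-C4 drops to a double bond. Signs aside, the labelled atoms bear 0.22 e less charge at the transition state than at the reactant end of the path. Of every 100 steps computed alike whose labelled atoms bear over 0.10 e less charge, signs aside, at the transition state, acetonitrile in the conductor-like model lowers the barrier in 31, leaves it about the same in 35 and raises it in 34: this step is one of the 31 with the lower barrier; in SMD acetonitrile lowers this step's barrier.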